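`C[C:6]#[N+:7][S-:9].C[C:8](C)=[CH:4]C=O>>C[C:6]1=[N:7][S:9][C@H:4](C=O)[C:8]1(C)C`

`C[C:6]#[N+:7][S-:9].C[C:8](C)=[CH:4]c1ccoc1>>C[C:6]1=[N:7][S:9][C@H:4](c2ccoc2)[C:8]1(C)C`

The two reactions shown share their class: either one, taken from left to right as drawn, is a 1,3-dipolar cycloaddition of a nitrile sulfide to an alkene.

A single group separates the two reactions: the formyl member carries a formyl group on C4, and the 3-furyl member carries a 3-furyl group there. The left-hand side of each holds two molecules. One is the same nitrile sulfide in both members, a chain of C6, N7 and S9 with a methyl group on C6, a positive formal charge on N7 and a negative one on S9. The other is an alkene, with two methyl groups on C8 and with a hydrogen and the varied group on C4. The right-hand side of each holds one molecule, built on a five-membered ring of C6, N7, S9, C4 and C8. Two bonds form, C6-C8 and S9-C4, and no link between two atoms is gone. C8-C4 drops to a single bond; C6-N7 is drawn triple on the left-hand side and double on the right-hand side, where neither N7 nor S9 bears a formal charge. The varied group is bonded to C4 on both sides, and C4 is an atom whose bonds change: on the left-hand side an alkene carbon, on the right-hand side the ring carbon between S9 and C8.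

The four numbers rest on the structures optimised at B3LYP-D3(BJ)/def2-SVP, on which the harmonic frequencies are computed at the same level; neither the level nor the medium changes: each number is a reaction energy at B3LYP-D3(BJ)/def2-SVP in the gas phase; both reaction energies are defined alike: the difference between the separate, relaxed molecules of the two sides, with the left-hand side subtracted; lower means further towards the negative; at 1.0 kcal/mol or less apart, two reaction energies are too close to call; a molecule's zero-point-corrected energy takes in, beside the electronic energy, the energy that its harmonic vibrations keep at absolute zero.

The formyl member's reaction energy in electronic energy amounts to -36.3 kcal/mol, the 3-furyl member's to -39.5 kcal/mol, so that the 3-furyl member lies 3.2 kcal/mol lower.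

In the zero-point-corrected energy, -32.6 kcal/mol is computed as the reaction energy of the formyl member, -35.7 kcal/mol as that of the 3-furyl member; the two differ by 3.1 kcal/mol, with the 3-furyl member the lower.

Run the 3-furyl member's reaction forwards and the formyl member's backwards, on paper: the energy of that exchange is the 3-furyl member's reaction energy less the formyl member's.

From electronic energy to the zero-point-corrected energy, +3.7 kcal/mol is the shift of the formyl member's reaction energy and +3.8 kcal/mol that of the 3-furyl member's; the difference between the two changes by 0.1 kcal/mol, from -3.2 kcal/mol to -3.1 kcal/mol.

Within the class (1,131 counted pairs from 621 reactions), signs aside, the median is 3.9 kcal/mol for a reaction energy's shift and 0.3 kcal/mol for a difference's change, and 0.7 kcal/mol bounds the change in eight pairs out of ten; ranking is possible in electronic energy for 879 pairs: in the zero-point-corrected energy the ranking comes out the same in 833, opposite in none, too close to call in 46; this pair was itself counted.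

For one more pair from the class, the difference in the zero-point-corrected energy can be put equal to the one in electronic energy, a rule that is off by 0.7 kcal/mol or less eight times out of ten; the ranking is kept in 833 of 879 ranked pairs; one reaction energy alone shifts by 3.9 kcal/mol in the median, at least double the 0.3 kcal/mol of a difference; what is measured is the change of the kind of energy, not the error of the harmonic treatment.

Held against that rule, this pair's difference changes by 0.1 kcal/mol, within the rule's 0.7 kcal/mol; the ranking is the same both times: the 3-furyl member lies lower in electronic energy and in the zero-point-corrected energy.

How often such an estimate holds was counted on some computed cases of the class; for further cases it may hold less often.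

On the same geometries the more reliable ωB97M-V/def2-TZVP gives electronic reaction energies of -46.4 kcal/mol for the formyl member and -48.2 kcal/mol for the 3-furyl member.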